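Which bonds have to be made and broken in `C[C:3]1=[CH:7][CH2:9][S:2](=O)(=O)[C@@H:1]1C>>C/[C:3]([CH:7]=[CH2:9])=[CH:1]\C.O=[S:2]=O`?

As drawn, from left to right, this step is a cheletropic loss of sulfur dioxide from a 3-sulfolene to a diene.

C9-S2 and C1-S2 are the two bonds that break, and no bond forms between atoms that were apart. On the left stands a single molecule with a five-membered ring. Its ring atoms, in order, are S2, C1, C3, C7 and C9, and C3 and C7 share the double bond. S2 carries two doubly bonded oxygens, C9 is a methylene carbon, and C7 carries one hydrogen. C3 carries a methyl group; C1 carries a methyl group and one hydrogen, and is drawn as a stereocentre. On the right stand two molecules. One is sulfur dioxide, `O=[S:2]=O`, which holds S2 and its two oxygens. The other is the open-chain diene `[CH2:9]=[CH:7]/[C:3](C)=[CH:1]/C`, with the carbon chain C9, C7, C3, C1 and a methyl group on each of C3 and C1. C9-C7 rises to a double bond, C3-C1 rises to a double bond, and C7-C3 drops to a single bond.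

The energies are electronic, in the gas phase; the geometries come from B3LYP-D3(BJ)/def2-SVP and stay the same at both levels; reaction energies are differences between the separate, relaxed molecules of the two sides. At B3LYP-D3(BJ)/def2-SVP this step's reaction energy is 10.0 kcal/mol; at B3LYP-D3(BJ)/def2-TZVP it is 14.2 kcal/mol, a shift of +4.2 kcal/mol. For this class (493 counted steps), the median shift is +4.1 kcal/mol and eight of ten fall between +2.3 kcal/mol and +5.6 kcal/mol; this step, one of those counted, lies inside that span. Given a further step of the class, add 4.1 kcal/mol to the value at B3LYP-D3(BJ)/def2-SVP, and the result estimates its reaction energy at B3LYP-D3(BJ)/def2-TZVP, allowing 1.8 kcal/mol (how far the span above reaches from its median); the margin tells how well the one level can stand in for the other in this class, not how accurate either is. Applied to this step, the rule turns 10.0 kcal/mol into 14.1 kcal/mol (plus 4.1 kcal/mol), where B3LYP-D3(BJ)/def2-TZVP gives 14.2 kcal/mol, 0.1 kcal/mol away, inside the margin.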